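`CC(=O)/[CH:1]=[N+:4](/C)[O-:8].CO/[CH:9]=[CH:3]/C#N>>CO[C@H:9]1[O:8][N:4](C)[C@H:1](C(C)=O)[C@@H:3]1C#N`

`CC/[CH:1]=[N+:4](/C)[O-:8].CO/[CH:9]=[CH:3]/C#N>>CC[C@H:1]1[N:4](C)[O:8][C@H:9](OC)[C@H:3]1C#N`

The two reactions drawn here belong to one class: read from left to right, each is a 1,3-dipolar cycloaddition of a nitrone to an alkene.

Both the acetyl member and the ethyl member use the same alkene: C9 carries a methoxy group, C3 carries a cyano group, and the two carbons share a double bond. The nitrone core is the same as well: C1 is double-bonded to N4, N4 carries a methyl group and a formal positive charge, and O8 sits on N4 with a formal negative charge. In both reactions two bonds form, C1-C3 and O8-C9, and none breaks. C1-N4 drops to a single bond, and so does C3-C9. N4 and O8 end up with no formal charge. The one group that is changed sits directly on C1, an atom that takes on a new bond: the acetyl member has an acetyl group there, a carbonyl carbon attached to C1 and bearing a methyl group, and the ethyl member has an ethyl group, a saturated two-carbon chain. Each product is a neutral five-membered ring of three carbons, one nitrogen and one oxygen, with the oxygen and nitrogen bonded to each other. The ring keeps the methyl group on N4, the cyano group on C3 and the methoxy group on C9, and the acetyl or ethyl group stays on C1.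

Two barriers that lie 1.0 kcal/mol or less apart count as too close to call; electronic energy and the gas phase apply to every barrier here; one set of geometries, from B3LYP-D3(BJ)/def2-SVP, serves both levels; a barrier means, for both members, the height above the separated molecules. The members are compared by their exo transition states, and the endo ones are left out.

At B3LYP-D3(BJ)/def2-SVP the calculation gives 9.5 kcal/mol for the acetyl member and 6.5 kcal/mol for the ethyl member, a gap of 3.0 kcal/mol with the ethyl member as the lower.

For the acetyl member the barrier at B3LYP-D3(BJ)/def2-TZVP is 15.1 kcal/mol, for the ethyl member it is 12.4 kcal/mol: the two lie 2.7 kcal/mol apart, and the ethyl member has the lower barrier.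

Going from B3LYP-D3(BJ)/def2-SVP to B3LYP-D3(BJ)/def2-TZVP, the barrier of the acetyl member moves by +5.6 kcal/mol, that of the ethyl member by +5.9 kcal/mol; the ethyl member's barrier less the acetyl member's makes a gap of -3.0 kcal/mol before the change and of -2.7 kcal/mol after, a move of 0.3 kcal/mol.

Across 436 counted pairs of 554 reactions in this class, the same change of level moves a barrier by 5.5 kcal/mol in the median and a pair's gap by 0.5 kcal/mol, sizes without sign; eight of ten gaps move by 1.0 kcal/mol or less; of the 321 pairs whose gap is called at B3LYP-D3(BJ)/def2-SVP, the order at B3LYP-D3(BJ)/def2-TZVP is the same in 289, the reverse in 2 and too close to call in 30; the class's count takes in this pair too.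

With a further pair of the class in view, the gap at B3LYP-D3(BJ)/def2-TZVP is estimated as the gap at B3LYP-D3(BJ)/def2-SVP, plus or minus 1.0 kcal/mol in eight cases of ten; a barrier by itself moves by 5.5 kcal/mol in the median, at least twice as far as a gap (0.5 kcal/mol); none of these numbers says how accurate either level is.

This pair's gap moves by 0.3 kcal/mol, within the allowance of 1.0 kcal/mol; the order of the two holds, with the ethyl member the lower at B3LYP-D3(BJ)/def2-SVP as at B3LYP-D3(BJ)/def2-TZVP.

How often such an estimate holds was counted on some computed cases of the class; for further cases it may hold less often.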